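Here is the step on the board, so keep your eye on the labels: `CC(C)/[CH:9]=[S+:6]/[O-:8].CS(=O)(=O)[C:7](C)=[CH2:5]>>CC(C)[C@@H:9]1[S:6][O:8][C@:7](C)(S(C)(=O)=O)[CH2:5]1`.

Two bonds have to be made: C9-C5 forms and O8-C7 forms. Does anything have to be cut outright? Nothing does. C9-S6 drops to a single bond and C5-C7 drops to a single bond, so each of these atoms stays joined to its old neighbour. S6-O8 is drawn single on both sides.

As drawn, from left to right, this step is a 1,3-dipolar cycloaddition of a sulfine (a thiocarbonyl oxide) to an alkene.

What, then, are the two molecules? Start with the sulfine, on the left. C9 is double-bonded to S6, and S6 is single-bonded to O8. As drawn, S6 carries a formal positive charge and O8 a formal negative charge. C9 carries one hydrogen and an isopropyl group.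

What sits on the alkene? Its double bond joins C5 to C7. C5 is a methylene end, with two hydrogens and no other group. C7 carries a methyl group and a methylsulfonyl group, and that group is joined to C7 through its sulfur. That sulfur stands right next to C7, with two oxygens and a further methyl group on it.

Which end meets which? C9 of the sulfine meets the methylene end C5, and O8 meets C7, the carbon with the two groups. Now trace the ring in the product with your finger: from C9 to S6, from S6 to O8, from O8 to C7, from C7 to C5, and from C5 back to C9. What has become of S6? It has two single bonds in the ring, one to C9 and one to O8, and it carries no formal charge. O8 carries none either. C7 keeps its methyl and methylsulfonyl groups, C9 keeps its hydrogen and isopropyl group, and each of these two carbons is a stereocentre as drawn. C5 stands as a methylene between C9 and C7.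

How far a bond has come means the share that it has made of its change in Wiberg bond order between the path's two ends; energies are electronic, at B3LYP-D3(BJ)/def2-SVP, in the gas phase, counted from the complex of the two partners. 12.7 kcal/mol is the barrier, -38.1 kcal/mol the reaction energy. The saddle point has C9-C5 at 2.13 Å (bond order 0.43) and O8-C7 at 2.25 Å (bond order 0.26). The 299 steps of its class, computed alike, have a median of 37% for how far the two forming bonds have come at the saddle point, and eight of ten lie between 33% and 39%; here it is 34% on the mean: this step lies at the lower edge of that span, within a point of its end. Up to a reaction energy of -30.6 kcal/mol, their median, these steps make up the more downhill half, with saddle points at a median of 36%; the other half at 38%: in this class the bonds have come less far at the saddle points of the more downhill steps; this step is of the more downhill half. Three classes computed alike, in the order of their median reaction energies, each with that median and with the median of how far the bonds have come at its saddle points: a 1,3-dipolar cycloaddition of a nitrile oxide to an alkyne, 118 steps: -76.2 kcal/mol, 18%; this step's class, 299 steps: -30.6 kcal/mol, 37%; a retro-Diels-Alder loss of an alkyne from a 7-oxanorbornadiene to a furan, 90 steps: +11.2 kcal/mol, 60%. In this step's class the bonds have come within 4 points of the class's median in eight of ten or more of the steps: so much to allow for on a next step of the class; less far the more downhill that next step is. The def2-SVP basis is too small for the bonds of oxidised sulfur. On the same geometries the more reliable ωB97M-V/def2-TZVP gives this step a barrier of 20.5 kcal/mol and a reaction energy of -29.8 kcal/mol. At ωB97M-V/def2-TZVP the median reaction energy for this step's class would be about -27 kcal/mol in place of -30.6 kcal/mol.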